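`C[C:7]1(C)[CH:5]=[CH:8][CH:4]=[CH:3][S:9]1>>C[C:7](C)=[CH:5]/[CH:8]=[CH:4]\[CH:3]=[S:9]`

`C[C:7]1(C)[S:9][CH:3]=[CH:4][CH:8]=[C:5]1C1CC1>>C[C:7](C)=[C:5](C1CC1)/[CH:8]=[CH:4]\[CH:3]=[S:9]`

The two reactions drawn here belong to one class: read from left to right, each is a six-electron ring opening of a 2H-thiopyran, in which the bond from sulfur to the saturated ring carbon breaks, to an open-chain thiocarbonyl compound with a cis middle double bond.

One swap separates the two drawings: C5 carries a hydrogen in the hydrogen member and a cyclopropyl group in the cyclopropyl member. Everything else is identical, so one description covers both. Each reactant is a six-membered ring of one sulfur and five carbons. C7 is the saturated ring carbon, carries two methyl groups and is bonded to both S9 and C5. The ring double bonds are drawn at C5-C8 and C4-C3.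

Note for later: S9-C7 breaks, and that is the one bond change of the sigma frame; no new bond forms. The ring opens there. In the drawn products, C7-C5 rises to a double bond, C8-C4 rises to a double bond and S9-C3 rises to a double bond, while C5-C8 drops to a single bond and C4-C3 drops to a single bond.

The changed group sits on C5, the direct neighbour of C7, one end of the breaking bond. C5 is itself neither end of that bond. The cyclopropyl ring is drawn intact on both sides.

Each product is an open chain with a thiocarbonyl group at C3 and S9, and the two methyl groups on C7 at the far end.

Both members' barriers are counted from the reactant at its lowest located minimum; at 1.0 kcal/mol or less a gap counts as too close to call; the numbers compared are barriers at B3LYP-D3(BJ)/def2-SVP in the gas phase; one set of geometries, from B3LYP-D3(BJ)/def2-SVP, serves both kinds of energy, and the harmonic frequencies come from there too; to get the zero-point-corrected energy, the harmonic vibrations' zero-point energy is added to the electronic energy.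

In electronic energy one finds a barrier of 22.6 kcal/mol for the hydrogen member and of 23.8 kcal/mol for the cyclopropyl member; between the two lies a gap of 1.2 kcal/mol, the hydrogen member being the lower.

The hydrogen member comes to a barrier of 21.3 kcal/mol in the zero-point-corrected energy, the cyclopropyl member to one of 22.5 kcal/mol: the hydrogen member has the lower barrier, by 1.2 kcal/mol.

Between electronic energy and the zero-point-corrected energy the two barriers move by -1.3 kcal/mol (the hydrogen member) and -1.3 kcal/mol (the cyclopropyl member): taken as the cyclopropyl member's barrier less the hydrogen member's, the gap is +1.2 kcal/mol before the change and after, the same to the tenth.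

Across 263 counted pairs of 242 reactions in this class, the same change of the kind of energy moves a barrier by 1.3 kcal/mol in the median and a pair's gap by 0.1 kcal/mol, sizes without sign; eight of ten gaps move by 0.2 kcal/mol or less; counted over the 160 pairs whose gap is called in electronic energy: the same order in the zero-point-corrected energy in 158, the other order in none, too close to call in 2; the count takes in this pair too.

As for a further pair of this class, the gap in the zero-point-corrected energy is estimated as the gap in electronic energy, plus or minus 0.2 kcal/mol in eight cases of ten; a single barrier is another matter: its median move, 1.3 kcal/mol, is at least twice the gap's, 0.1 kcal/mol; none of these numbers says how accurate the harmonic treatment is.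

This pair's own move of the gap, 0.0 kcal/mol, lies within the 0.2 kcal/mol that covers eight cases of ten; the order of the two holds, with the hydrogen member the lower in electronic energy as in the zero-point-corrected energy.

How often such an estimate holds was counted on some computed cases of the class; for further cases it may hold less often.

With the geometries unchanged, a better level, ωB97M-V/def2-TZVP, gives electronic barriers of 30.9 kcal/mol for the hydrogen member and 32.1 kcal/mol for the cyclopropyl member.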